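`O=Cc1cccc([C:4]#[N+:9][S-:2])c1.C[CH:8]=[CH2:7]>>C[C@H:8]1[C:4](c2cccc(C=O)c2)=[N:9][S:2][CH2:7]1`

`O=Cc1cccc([C:4]#[N+:9][S-:2])c1.CO[CH:8]=[CH2:7]>>CO[C@H:8]1[C:4](c2cccc(C=O)c2)=[N:9][S:2][CH2:7]1`

The two reactions drawn here belong to one class: read from left to right, each is a 1,3-dipolar cycloaddition of a nitrile sulfide to an alkene.

The single change: the group on C8 is methyl in the methyl member and methoxy in the methoxy member, where an oxygen links the methyl to C8. C8 is a reacting atom, and the group stands directly on it, on an atom that gains a bond.

The nitrile sulfide is the same molecule in both: a benzene ring with a formyl group and, meta to that, the chain C4, N9, S2. C4 is bonded to the ring and triple-bonded to N9, with a formal positive charge on N9 and a formal negative charge on S2. The other molecule is propene in the methyl member and methyl vinyl ether in the methoxy member. Each has the double bond C8-C7, with C7 as its methylene end.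

In both reactions two bonds form: C4-C8 and S2-C7. C8-C7 drops to a single bond. C4-N9 is drawn triple on the left and double on the right. Nothing is drawn as breaking.

Each product is a neutral five-membered ring of C4, N9, S2, C7 and C8. C4 carries the benzene ring, whose formyl group is untouched. C7 is a ring methylene between S2 and C8, and C8 carries one hydrogen and the group.

The barriers are told in electronic energy, all of them at B3LYP-D3(BJ)/def2-SVP; gaps of 1.0 kcal/mol or less are left uncalled; one set of geometries, from the gas phase, serves both media; both members' barriers are counted from the separated molecules.

In the gas phase the barrier is 5.4 kcal/mol for the methyl member and 7.4 kcal/mol for the methoxy member: the methyl member has the lower one, by 2.0 kcal/mol.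

The methyl member's barrier stands at 6.7 kcal/mol and the methoxy member's at 9.2 kcal/mol in a conductor-like polarizable continuum model of toluene: the methyl member has the lower one, by 2.5 kcal/mol.

The barriers move by +1.3 kcal/mol for the methyl member and by +1.8 kcal/mol for the methoxy member between the gas phase and the conductor-like model of toluene; the gap, the methoxy member's barrier less the methyl member's, goes from +2.0 kcal/mol to +2.5 kcal/mol: a move of 0.5 kcal/mol.

Among 522 counted pairs that 364 reactions of the class form, the sizes of the moves have these medians: 1.5 kcal/mol for a barrier, 0.3 kcal/mol for a gap; for eight of ten gaps the move is 0.6 kcal/mol or less; of the 284 pairs whose gap is called in the gas phase, the order is kept in the conductor-like model of toluene by 258, turned round by none and too close to call for 26; this pair is among those counted.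

When a further pair of the class is taken up, the gap in the gas phase carries over to the conductor-like model of toluene as it is, within 0.6 kcal/mol in eight cases of ten; against a gap's 0.3 kcal/mol, a barrier's own median move is 1.5 kcal/mol: twice as much or more; the 0.6 kcal/mol comes from the spread of the gaps' moves and holds nothing of the error of the continuum model.

This pair's gap moves by 0.5 kcal/mol, within the 0.6 kcal/mol that eight of ten keep; the order of the two holds, with the methyl member the lower in the gas phase as in the conductor-like model of toluene.

How often such an estimate holds was counted on some computed cases of the class; for further cases it may hold less often.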